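On seeing the structures, the forecaster thought of a six-membered ring of reacting atoms in which one hydrogen changes carbons while a carbon-carbon bond gives way. Let us put the reaction on the board so we can all point at it: `[H]/N=[C:5](/N)[CH:2](N)/[C:4](C)=[CH:3]\[CH3:9]>>C/[C:4]([CH:3]=[CH2:9])=[CH:2]/N.[H]/N=[CH:5]/N`.

What can we read off the drawing ourselves? In the reactant `[H]/N=[C:5](/N)[CH:2](N)/[C:4](C)=[CH:3]\[CH3:9]`, C2 carries an amino group and is bonded both to the amidine carbon C5 and to C4. C4 carries a methyl group and is double-bonded to C3, and C3 holds the methyl carbon C9 with its hydrogen H9. On the product side we have two molecules, `C/[C:4]([CH:3]=[CH2:9])=[CH:2]/N` and `[H]/N=[CH:5]/N`. Between the two pictures C5-H9 forms, C9-H9 breaks and C2-C5 breaks. C9-C3 rises to a double bond, C4-C3 drops to a single bond, and C2-C4 rises to a double bond. The six atoms H9, C9, C3, C4, C2 and C5 make up the ring at the saddle point.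

Now the reasoning toward numbers. The forecaster reasoned that the amino group on C2 should make C2-C5 easier to break, since the developing double bond next to it would be conjugated with the nitrogen lone pair. It reasoned that the amidine carbon would be a reasonable acceptor for the hydrogen, with its two nitrogens expected to take up part of the charge redistribution. The forecaster argued that a hydrogen handed from carbon to carbon should cost more than one handed to a heteroatom, so the barrier was expected to stay high, yet below that of an unsubstituted hydrocarbon fragmentation. For the geometry the forecaster pictured a fairly synchronous cyclic arrangement. It expected C2-C5 to be stretched clearly beyond a single bond but short of separation, and it expected C9-H9 to be lengthened with the hydrogen roughly in the middle between its two carbons. The forecaster judged that the six-centre character would keep the transition state central.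

So what does the saddle point look like? For the three forming and breaking bonds the calculation gives 1.43 Å for C5-H9 and 1.34 Å for C9-H9 and 2.32 Å for C2-C5 at the transition state. On the two bonds to the hydrogen: C9-H9 at the transition state, 1.34 Å, is shorter than C5-H9, 1.43 Å.

Before we speak of how far each bond has come, a word on terms: by bond order is meant the Wiberg bond order in the IAO basis, by charge the IAO charge, at B3LYP-D3(BJ)/def2-SVP on the data set's geometries. On the hydrogen transfer, C5-H9 has made 45% of its change in bond order at the transition state, and C9-H9 has made 46% of its change in bond order. On the carbon-carbon bond, C2-C5 has made 68% of its change in bond order. Comparing it with the breaking bond to hydrogen: at the transition state, C9-H9 is less advanced than C2-C5. Over all three, on average the three forming and breaking bonds stand at 53% of their change in bond order at the transition state, and the calculation gives a synchronicity of 0.86 at the transition state. The carbon skeleton of the ring shows C9-C3 with a bond order of 1.29 at the transition state, C4-C3 with a bond order of 1.50 and C2-C4 with a bond order of 1.32. The charges on the ring atoms come out as 0.13 e on H9 and -0.36 e on C9, with -0.04 e on C2 and 0.15 e on C5.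

How high is all this? For the energies, the level is B3LYP-D3/TZVP in the gas phase and the energies are given in electronic energy, unless something else is named; a barrier is counted from the reactant as the data set optimised it on its own. Bond orders and charges are ours, at B3LYP-D3(BJ)/def2-SVP on the geometries of the RGD1 data set; the energies are that set's own, at B3LYP-D3/TZVP; the set assigned the saddle point to this reaction with a trained classifier, and it reports no path followed from it at a DFT level. For the fragmentation the calculation gives a barrier of 63.5 kcal/mol in electronic energy at B3LYP-D3/TZVP in the gas phase (above the reactant as the data set optimised it on its own). Between the two sides it gives a 19.7 kcal/mol reaction energy in electronic energy at B3LYP-D3/TZVP in the gas phase (between the molecules of the two sides, each as the data set optimised it on its own). For the back reaction, in which the two products recombine, it gives a reverse barrier of 43.7 kcal/mol in electronic energy at B3LYP-D3/TZVP in the gas phase (above the separate products, each as the data set optimised it on its own).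

Now we go down the board item by item. On the breaking bond to hydrogen: the blind forecast of 1.40 Å for C9-H9 at the transition state came out 0.06 Å too long, which counts as a hit. On the breaking carbon-carbon bond: the forecast of 2.15 Å for C2-C5 came out 0.17 Å too short. On the look of the saddle point: the blind forecast that the transition state would be central holds: the transition state is central. On the height of the climb: the blind forecast of 45.0 kcal/mol for the barrier in electronic energy at B3LYP-D3/TZVP in the gas phase (above the reactant as the data set optimised it on its own) came out 18.5 kcal/mol too low.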